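For the step `C[CH:5]=[N+:9]=[N-:8].Fc1ccc(C[C:4]#[CH:1])cc1>>C[C@H:5]1[N:9]=[N:8][C:4](Cc2ccc(F)cc2)=[CH:1]1`, what barrier does each level of theory give, and how far does each barrier stand from the one at the level where the structures were optimised?

At the saddle point, the ring in which the bonds change holds five atoms: C5, N9, N8, C4 and C1. In the drawn reactants, C5 carries a methyl group and one hydrogen and is double-bonded to N9, and N9 is bonded to the terminal nitrogen N8. In the other reactant, C4 and C1 share a triple bond; C1 carries a hydrogen, and C4 carries a methylene group attached to a fluorinated benzene ring. Two bonds form, C5-C1 and N8-C4. C5-N9 drops to a single bond, and C1-C4 is drawn as a double bond in the product. As drawn, from left to right, this step is a 1,3-dipolar cycloaddition of a diazo compound to an alkyne.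

The saddle point and the minima on both sides were optimised at B3LYP-D3(BJ)/def2-SVP, and every other level here is a single point on those structures. How high is the barrier at the geometry's own level? What do the other levels give, and how far does each lie from that starting value? The setting, unless another is named: electronic energy, B3LYP-D3(BJ)/def2-SVP, the gas phase, with a barrier measured from the separated molecules.

For this addition, the calculation gives an 11.1 kcal/mol barrier at B3LYP-D3(BJ)/def2-SVP in the gas phase, in electronic energy, above the separated molecules. The first of the single points yields a 14.3 kcal/mol barrier at ωB97M-V/def2-TZVP//B3LYP-D3(BJ)/def2-SVP in the gas phase, in electronic energy, above the separated molecules. The next, with the same basis set and a different functional, brings a 16.1 kcal/mol barrier at ωB97X-D/def2-TZVP//B3LYP-D3(BJ)/def2-SVP in the gas phase, in electronic energy, above the separated molecules. Keeping that functional and changing the basis set, the saddle point stands at a 14.5 kcal/mol barrier at ωB97X-D/6-311+G(d,p)//B3LYP-D3(BJ)/def2-SVP in the gas phase, in electronic energy, above the separated molecules.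

Now the reaction energies, in the same order of levels. Forming the product from the two reactants comes with a -57.7 kcal/mol reaction energy at B3LYP-D3(BJ)/def2-SVP in the gas phase, in electronic energy, between the separate, relaxed molecules of the two sides. The second entry is a -60.6 kcal/mol reaction energy at ωB97M-V/def2-TZVP//B3LYP-D3(BJ)/def2-SVP in the gas phase, in electronic energy, between the separate, relaxed molecules of the two sides. The third is a -59.5 kcal/mol reaction energy at ωB97X-D/def2-TZVP//B3LYP-D3(BJ)/def2-SVP in the gas phase, in electronic energy, between the separate, relaxed molecules of the two sides. The fourth is a -61.4 kcal/mol reaction energy at ωB97X-D/6-311+G(d,p)//B3LYP-D3(BJ)/def2-SVP in the gas phase, in electronic energy, between the separate, relaxed molecules of the two sides.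

That leaves the distance of each barrier from the geometry's own level. Set against B3LYP-D3(BJ)/def2-SVP, ωB97M-V/def2-TZVP//B3LYP-D3(BJ)/def2-SVP raises the barrier, counted from the separated molecules, by 3.2 kcal/mol; both barriers are in electronic energy in the gas phase. Next in the sequence, set against B3LYP-D3(BJ)/def2-SVP, ωB97X-D/def2-TZVP//B3LYP-D3(BJ)/def2-SVP raises the barrier, counted from the separated molecules, by 5.0 kcal/mol; both barriers are in electronic energy in the gas phase. Finally, set against B3LYP-D3(BJ)/def2-SVP, ωB97X-D/6-311+G(d,p)//B3LYP-D3(BJ)/def2-SVP raises the barrier, counted from the separated molecules, by 3.4 kcal/mol; both barriers are in electronic energy in the gas phase.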